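`C1CC1[C:8]([CH:1]=[CH2:2])=[CH2:6].O=C[C:3](F)=[CH2:7]`

The ring in which the bonds change has six atoms at the saddle point, C1, C2, C3, C7, C6 and C8, and the step that passes through it is `C1CC1[C:8]([CH:1]=[CH2:2])=[CH2:6].O=C[C:3](F)=[CH2:7]>>O=C[C@@:3]1(F)[CH2:2][CH:1]=[C:8](C2CC2)[CH2:6][CH2:7]1`. The step drawn here, read from left to right, is a Diels-Alder reaction.

Which bonds change? The ends of the four-carbon chain C2, C1, C8, C6 meet the two carbons C3 and C7. C2-C3 forms, and C6-C7 forms. C1-C8 rises to a double bond. C2-C1 drops to a single bond, C8-C6 drops to a single bond, and C3-C7 drops to a single bond. C3 carries the fluorine and the formyl group, and C8 carries the cyclopropyl group. This saddle point is exo, with the formyl group s-cis to the reacting C3-C7 double bond.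

Where do the structures come from? The saddle point and the minima on both sides were optimised at B3LYP-D3(BJ)/def2-SVP. Every other level named here is a single point on those geometries.

That leaves three open questions. How high is the barrier at the geometry's own level? What do the other levels give on the same structures? By how much does each of them differ from the geometry's own level?

Start with the geometry's own level. Here the level is B3LYP-D3(BJ)/def2-SVP in the gas phase, energies are told in electronic energy and a barrier is measured from the separated molecules, save where something else is named. The calculation finds a 7.5 kcal/mol barrier above the separated molecules, in electronic energy at B3LYP-D3(BJ)/def2-SVP in the gas phase.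

Next, the other levels. The first single point yields a 15.5 kcal/mol barrier above the separated molecules, in electronic energy at B3LYP/6-31G(d)//B3LYP-D3(BJ)/def2-SVP in the gas phase. The second single point yields an 11.4 kcal/mol barrier above the separated molecules, in electronic energy at B3LYP-D3(BJ)/def2-TZVP//B3LYP-D3(BJ)/def2-SVP in the gas phase.

What of the two ends of the step? At the geometry's own level, the two sides are separated by a reaction energy that comes to -48.3 kcal/mol between the separate, relaxed molecules of the two sides, in electronic energy at B3LYP-D3(BJ)/def2-SVP in the gas phase. The first single point delivers a reaction energy that comes to -40.5 kcal/mol between the separate, relaxed molecules of the two sides, in electronic energy at B3LYP/6-31G(d)//B3LYP-D3(BJ)/def2-SVP in the gas phase. The second single point delivers a reaction energy that comes to -40.7 kcal/mol between the separate, relaxed molecules of the two sides, in electronic energy at B3LYP-D3(BJ)/def2-TZVP//B3LYP-D3(BJ)/def2-SVP in the gas phase.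

How large is the shift in the barrier for each single point? Going from B3LYP-D3(BJ)/def2-SVP to B3LYP/6-31G(d)//B3LYP-D3(BJ)/def2-SVP, in electronic energy in the gas phase, raises the barrier, counted from the separated molecules, by 8.0 kcal/mol. For the second single point, going from B3LYP-D3(BJ)/def2-SVP to B3LYP-D3(BJ)/def2-TZVP//B3LYP-D3(BJ)/def2-SVP, in electronic energy in the gas phase, raises the barrier, counted from the separated molecules, by 3.9 kcal/mol.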